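`CC(=O)N(C)[C@H:5](C)[CH2:7][N+:6](C)(C)[O-:8]`

H5-C5, C7-N6, H5-O8 and C5-C7 are the four bonds to keep an eye on in `CC(=O)N(C)[C@H:5](C)[CH2:7][N+:6](C)(C)[O-:8]>>CC(=O)N(C)[C:5](C)=[CH2:7].C[N:6](C)[OH:8]`. As drawn, from left to right, this step is a Cope elimination.

The starting material is the amine oxide `CC(=O)N(C)[C@H:5](C)[CH2:7][N+:6](C)(C)[O-:8]`, a single neutral molecule that carries two formal charges on adjacent atoms: plus on N6, minus on O8. N6 has four substituents: two methyl groups, O8 and the methylene carbon C7. C7 bears two hydrogens and is joined to C5. C5 is drawn as a stereocentre with four different substituents: H5, a methyl group, C7 and the amide nitrogen. That amide nitrogen carries a methyl group and an acetyl group of its own, and the whole amide unit is drawn unchanged on both sides of the arrow.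

On the page there is one bond to make and two to break. H5-C5 breaks and C7-N6 breaks. H5-O8 forms. The carbon skeleton stays in one piece, and C5-C7 rises to a double bond.

One molecule gives two. One product is the enamide `[CH2:7]=[C:5](C)N(C)C(C)=O`, in which the new double bond joins C5 to a terminal methylene carbon, C7. C5 now bears the methyl group and the amide nitrogen, with no hydrogen, and it is a stereocentre no longer. The other product is the hydroxylamine `C[N:6](C)[OH:8]`, in which N6 is a neutral nitrogen with its two methyl groups and O8, and O8 now bears the former H5 as a hydroxyl group.

Both barriers count from the reactant at its lowest located minimum, at B3LYP-D3(BJ)/def2-SVP in the gas phase, with geometries and harmonic frequencies of that level; in this class one molecule passes through the saddle point. The energy that vibrations keep at absolute zero, the zero-point energy, differs between starting point and saddle point: that difference is added. This reaction's barrier: 19.4 kcal/mol in electronic energy, 14.6 kcal/mol with zero-point energy; the correction is -4.8 kcal/mol. Over 63 counted reactions of the class: a median of -4.3 kcal/mol, -4.8 kcal/mol to -3.5 kcal/mol for four in five. A margin of 0.8 kcal/mol around the electronic barrier less 4.3 kcal/mol took in at least four in five of these reactions: keep it for a further reaction. For this reaction the median correction gives 15.1 kcal/mol, the computed barrier 14.6 kcal/mol: a gap of 0.5 kcal/mol, inside the margin. With the geometries unchanged, a better level, ωB97M-V/def2-TZVP, gives this step an electronic barrier of 28.9 kcal/mol.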